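The bonds to be made and broken are read off the labelled reaction `N#C[C:7]1=[C:3](C#N)[C@H:5]2[CH2:2][CH2:6][C@@H:4]1[CH:8]=[C:1]2C(=O)C(F)(F)F>>N#C[c:7]1[c:3](C#N)[cH:5][c:1](C(=O)C(F)(F)F)[cH:8][cH:4]1.[CH2:2]=[CH2:6]`. The step drawn here, read from left to right, is a retro-Diels-Alder loss of an alkene from a bicyclooctadiene to an arene. Two bonds break, C5-C2 and C4-C6, and no new bond joins atoms that stand apart in the reactant. The reactant `N#C[C:3]1=[C:7](C#N)[C@H:4]2[CH:8]=[C:1](C(=O)C(F)(F)F)[C@@H:5]1[CH2:2][CH2:6]2` is a bicyclic diene with two bridgehead carbons, C4 and C5, each bearing one hydrogen. Three two-carbon bridges link these bridgeheads: C7 and C3, joined by a double bond; C8 and C1, joined by a double bond; and the saturated pair C6 and C2. C3 and C7 each carry a cyano group. C1 carries a trifluoroacetyl group, bonded through its carbonyl carbon, and C8 carries one hydrogen. C2 and C6 are methylene carbons, bonded to each other by a single bond. The bridge of C2 and C6 departs as ethene, `[CH2:2]=[CH2:6]`. C6-C2 rises to a double bond. The six carbons C7, C3, C5, C1, C8 and C4 make up the ring of the arene `N#C[c:7]1[cH:4][cH:8][c:1](C(=O)C(F)(F)F)[cH:5][c:3]1C#N`. C5-C3, C5-C1, C7-C4 and C4-C8, drawn single in the reactant, gain double-bond character. C3-C7 and C8-C1, drawn double in the reactant, are ring bonds of the arene. In the arene, C1 stands opposite C7 across the ring, and the ring hydrogens sit on C4, C5 and C8. The level is B3LYP-D3(BJ)/def2-SVP throughout, and the kind of energy is electronic; no structure was relaxed in a solvent model: each such model acts on the gas-phase geometries as they are; each barrier stands above the reactant at its lowest located minimum. From the gas phase to a conductor-like polarizable continuum model of toluene this step's barrier goes from 30.9 kcal/mol to 30.7 kcal/mol; that makes a shift of -0.2 kcal/mol. In the class as counted, 158 steps, the same change of medium shifts the barrier by -0.4 kcal/mol in the median, and by -0.6 kcal/mol to -0.1 kcal/mol in eight of ten; this step, itself counted, lies within that span. If a further step of this class is in question, the estimate of the barrier in the conductor-like model of toluene is the value in the gas phase less 0.4 kcal/mol; that estimate has a margin of 0.3 kcal/mol, the span's greatest distance from the median; such a margin leaves the continuum model's own error aside; more than half of the median shift is margin here (0.3 kcal/mol of 0.4 kcal/mol): the direction carries to a further step, the size much less so. Carried out on this step, the rule gives 30.9 kcal/mol less 0.4 kcal/mol, that is 30.5 kcal/mol, beside 30.7 kcal/mol computed in the conductor-like model of toluene, and that leaves 0.2 kcal/mol, inside the margin; the barrier in the gas phase, left as it is, lies just as far from the value computed in the conductor-like model of toluene, 0.2 kcal/mol.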